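`[cH:10]1[cH:5][cH:8][n:4][n:6][cH:2]1.CC[C:9](C(=O)OC)=[CH2:3]>>CC[C@@:9]1(C(=O)OC)[C@@H:2]2[CH:10]=[CH:5][C@@H:8]([N:4]=[N:6]2)[CH2:3]1`

`[cH:10]1[cH:5][cH:8][n:4][n:6][cH:2]1.COC(=O)[C:9](CO)=[CH2:3]>>COC(=O)[C@:9]1(CO)[C@@H:2]2[CH:10]=[CH:5][C@@H:8]([N:4]=[N:6]2)[CH2:3]1`

The pair shown is made of two reactions of a single class: each time, from left to right as drawn, a Diels-Alder reaction of an azine with an alkene or allene.

One group differs and nothing else: the ethyl member has an ethyl group on C9, the hydroxymethyl member a hydroxymethyl group there. Left-hand side, both members: two separate molecules. One is a six-membered ring with two adjacent nitrogens and four ring carbons, each carbon bearing one hydrogen. Its atoms run C2, N6, N4, C8, C5, C10. The other is an alkene, C3-C9, with C3 a methylene end and C9 bearing the varied group and the methyl ester. Right-hand side: one bicyclic molecule, with C2 and C8 as bridgeheads joined through C10-C5, through N4-N6 and through C3-C9. Two bonds form, C8-C3 and C2-C9, and neither exists on the left. C3-C9 drops to a single bond. N4-N6 and C10-C5 each rise to a double bond. C8-N4, N6-C2, C5-C8 and C10-C2 each drop to a single bond. The varied group sits directly on C9, an atom whose bonds change, on both sides: on the left on the alkene carbon, on the right on the ring carbon bonded to C2 and C3.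

Right-hand side less left-hand side, taken between the separate, relaxed molecules of the two sides: that is either member's reaction energy; the reaction energies compared are electronic ones, from the single level B3LYP-D3(BJ)/def2-SVP; the four numbers rest on the structures optimised in the gas phase; a difference of 1.0 kcal/mol or less is too close to call; above that, the lower reaction energy is the more negative or less positive one. In the gas phase the reaction energy of the ethyl member is -7.1 kcal/mol and that of the hydroxymethyl member -8.4 kcal/mol; the difference comes to 1.3 kcal/mol, and the lower value belongs to the hydroxymethyl member. In a conductor-like polarizable continuum model of acetonitrile, -3.8 kcal/mol is computed as the reaction energy of the ethyl member, -4.3 kcal/mol as that of the hydroxymethyl member, 0.5 kcal/mol from each other: no lower member is named. The difference, the hydroxymethyl member's reaction energy less the ethyl member's, is what a formal exchange would cost or give: the hydroxymethyl member's reaction forwards together with the ethyl member's backwards. From the gas phase to the conductor-like model of acetonitrile, +3.3 kcal/mol is the shift of the ethyl member's reaction energy and +4.1 kcal/mol that of the hydroxymethyl member's: the difference goes from -1.3 kcal/mol to -0.5 kcal/mol, a change of 0.8 kcal/mol. Within the class (319 counted pairs from 277 reactions), the median sizes are 1.5 kcal/mol for the shift of a reaction energy and 0.7 kcal/mol for the change of a difference; in eight pairs out of ten the change stays at 1.3 kcal/mol or less; of 233 pairs with a lower member in the gas phase, that member is still the lower in the conductor-like model of acetonitrile in 207, the other one in none, and the call is too close in 26; the pairs counted for the class include this pair. Looking ahead to the next pair of this class, carry the difference in the gas phase over unchanged; eight times out of ten the difference in the conductor-like model of acetonitrile lies within 1.3 kcal/mol of that; of the 233 ranked pairs the ranking survives in 207; one reaction energy alone shifts by 1.5 kcal/mol in the median, at least double the 0.7 kcal/mol of a difference; what is measured is the change of medium, not the error of the continuum model. Held against that rule, this pair's difference changes by 0.8 kcal/mol, within the rule's 1.3 kcal/mol; and a ranking is possible in the gas phase (the hydroxymethyl member lower) but not in the conductor-like model of acetonitrile.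

How often such an estimate holds was counted on some computed cases of the class; for further cases it may hold less often.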